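Look at the step in front of you: `C[Si](C)(C)C/[C:8](=[N:4]\C)[O:2][C:7](C)=O>>C[Si](C)(C)C[C:8]([N:4](C)[C:7](C)=O)=[O:2]`. What sits on the reacting atoms? C8 carries a methylene group that leads on to a trimethylsilyl group, and C8 is bonded to both N4 and O2. N4 bears a methyl group. O2 links C8 to C7, the carbonyl carbon of an acetyl group. On the right-hand side, that same acetyl group stands on N4, beside the methyl group, and O2 is a carbonyl oxygen on C8. So what has to change? N4-C7 forms and O2-C7 breaks. C8-O2 rises to a double bond, and C8-N4 drops to a single bond.

As drawn, from left to right, this step is a Mumm rearrangement.

The saddle point and the minima on both sides were optimised at B3LYP-D3(BJ)/def2-SVP, in the gas phase. Every other level you meet today is a single point on those geometries. Two questions stand open. How high is the barrier at each level? And how far apart do the numbers lie from one level to the next? One convention before any number: energies are given in electronic energy at B3LYP-D3(BJ)/def2-SVP in the gas phase, unless something else is named, and a barrier is counted from the reactant at its lowest located minimum.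

Start with the level of the geometries, where the calculation arrives at a 17.7 kcal/mol barrier in electronic energy above the reactant at its lowest located minimum at B3LYP-D3(BJ)/def2-SVP in the gas phase. Now keep the functional of the geometry and take another basis set. That single point comes to an 18.1 kcal/mol barrier in electronic energy above the reactant at its lowest located minimum at B3LYP-D3(BJ)/6-31G(d)//B3LYP-D3(BJ)/def2-SVP in the gas phase. Next come two levels that share a functional and differ in basis set. The first of the pair gives a 20.9 kcal/mol barrier in electronic energy above the reactant at its lowest located minimum at M06-2X/6-311+G(d,p)//B3LYP-D3(BJ)/def2-SVP in the gas phase. Its partner gives a 21.2 kcal/mol barrier in electronic energy above the reactant at its lowest located minimum at M06-2X/def2-TZVP//B3LYP-D3(BJ)/def2-SVP in the gas phase. One more level remains. Here you get an 18.7 kcal/mol barrier in electronic energy above the reactant at its lowest located minimum at ωB97X-D/6-311+G(d,p)//B3LYP-D3(BJ)/def2-SVP in the gas phase.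

What about the two ends of the step? What separates the reactant from the product in energy? The level of the geometries has a -18.8 kcal/mol reaction energy in electronic energy between the separate, relaxed molecules of the two sides at B3LYP-D3(BJ)/def2-SVP in the gas phase. Take the levels in the same sequence. The other basis set gives a -17.4 kcal/mol reaction energy in electronic energy between the separate, relaxed molecules of the two sides at B3LYP-D3(BJ)/6-31G(d)//B3LYP-D3(BJ)/def2-SVP in the gas phase. The pair comes next, and its first member gives a -17.5 kcal/mol reaction energy in electronic energy between the separate, relaxed molecules of the two sides at M06-2X/6-311+G(d,p)//B3LYP-D3(BJ)/def2-SVP in the gas phase. Its partner gives a -16.6 kcal/mol reaction energy in electronic energy between the separate, relaxed molecules of the two sides at M06-2X/def2-TZVP//B3LYP-D3(BJ)/def2-SVP in the gas phase. The remaining level gives a -18.2 kcal/mol reaction energy in electronic energy between the separate, relaxed molecules of the two sides at ωB97X-D/6-311+G(d,p)//B3LYP-D3(BJ)/def2-SVP in the gas phase.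

Back to the barrier, then. Which way does each single point lie from the level of the geometries, and by how much? Begin with the change of basis set. Going from B3LYP-D3(BJ)/def2-SVP to B3LYP-D3(BJ)/6-31G(d)//B3LYP-D3(BJ)/def2-SVP, in electronic energy in the gas phase, moves the barrier, counted from the reactant at its lowest located minimum, by 0.4 kcal/mol, which counts as about the same. Now the pair. Going from B3LYP-D3(BJ)/def2-SVP to M06-2X/6-311+G(d,p)//B3LYP-D3(BJ)/def2-SVP, in electronic energy in the gas phase, raises the barrier, counted from the reactant at its lowest located minimum, by 3.3 kcal/mol. Then its partner. Going from B3LYP-D3(BJ)/def2-SVP to M06-2X/def2-TZVP//B3LYP-D3(BJ)/def2-SVP, in electronic energy in the gas phase, raises the barrier, counted from the reactant at its lowest located minimum, by 3.5 kcal/mol. And the remaining level? Going from B3LYP-D3(BJ)/def2-SVP to ωB97X-D/6-311+G(d,p)//B3LYP-D3(BJ)/def2-SVP, in electronic energy in the gas phase, raises the barrier, counted from the reactant at its lowest located minimum, by 1.1 kcal/mol.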